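I start with the drawing. The shared reactant is `[O-:7][N+:8]#[C:5]c1ccccc1F`. Its carbon C5 bears a phenyl ring, and a fluorine sits on the ring position next to the point of attachment. C5 is joined to N8, and N8 is joined to O7. The formal charges sit on N8 and O7. The partner in the first reaction is `C#CC(F)(F)F`, and I write the whole step as `Fc1ccccc1[C:5]#[N+:8][O-:7].FC(F)(F)[C:1]#[CH:2]>>Fc1ccccc1-[c:5]1[n:8][o:7][cH:2][c:1]1C(F)(F)F`. Here C1 bears the trifluoromethyl group, and C2 bears a hydrogen and nothing else. Two bonds form: C5-C1 and O7-C2. I commit to that for all four members. The reacting atoms C5, N8, O7, C2 and C1 make up a ring of five atoms at the transition state.

What differs? One group, and it stands on C1. The other three partners are `[CH:2]#[C:1]COC`, `[CH:2]#[C:1]C` and `[CH:2]#[C:1]C1CC1`, for the methoxymethyl, methyl and cyclopropyl members. The varied group therefore stands on one atom of the new C5-C1 bond, and the fluorinated ring stands on the other atom. In all four partners the atom attached to C1 is a carbon. I sort the groups by what that carbon carries. The trifluoromethyl group has three fluorines. The methoxymethyl group has a methylene carbon bonded to an ether oxygen. The methyl group has three hydrogens. The cyclopropyl group is a ring of three carbons, attached through one of them. That gives me two pairs: two groups hold an atom other than carbon and hydrogen, and two hold carbon and hydrogen alone.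

Before any number, I take up a forecast made blind from the structures. The forecaster reasoned that the nitrile oxide would be the electron-rich partner, with its oxygen as the nucleophilic end. It reasoned that a withdrawing group on C1 would make C2 the electrophilic site, and it thought that such a group would also narrow the orbital gap. The forecaster expected that the trifluoromethyl member would have the lowest barrier. The forecaster reasoned that donor groups would work against this path. It judged that the cyclopropyl group would be the strongest donor and the largest group beside the ring on C5, and it expected the highest barrier there. The forecaster thought that methyl would be a weaker donor and small, and it expected that member to lie below the cyclopropyl member. The forecaster thought that the methoxymethyl group would withdraw slightly through its ether oxygen, and it expected that member to lie below methyl and above trifluoromethyl.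

Now I need energies, and one convention comes with them: unless something else is named, an energy here is an electronic energy at ωB97M-V/def2-TZVP on geometries from B3LYP-D3(BJ)/def2-SVP in the gas phase and a barrier is counted from the separated molecules. Next, the four barriers. The blind forecast that the barriers would rise in the order the trifluoromethyl member, the methoxymethyl member, the methyl member and the cyclopropyl member does not hold: in rising order of the barrier in electronic energy above the separated molecules at ωB97M-V/def2-TZVP//B3LYP-D3(BJ)/def2-SVP in the gas phase: the trifluoromethyl member, 10.5 kcal/mol; the methoxymethyl member, 13.4 kcal/mol; the cyclopropyl member, 15.3 kcal/mol; the methyl member, 16.6 kcal/mol. Across the members the spread comes to a range of 6.1 kcal/mol between the lowest and the highest value of the barrier in electronic energy above the separated molecules at ωB97M-V/def2-TZVP//B3LYP-D3(BJ)/def2-SVP in the gas phase in the series. For the method used on the geometries, the calculation gives a range of 5.7 kcal/mol between the lowest and the highest value of the barrier in electronic energy above the separated molecules at B3LYP-D3(BJ)/def2-SVP in the gas phase in the series.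

Another convention comes here: by bond order is meant the Wiberg bond order in the IAO basis, at B3LYP-D3(BJ)/def2-SVP. Now I ask how far the two new bonds have come at the saddle point. The transition state is early in all four members. I take the trifluoromethyl member. C5-C1 has covered 19% of the way to its product bond order at the transition state of the trifluoromethyl member, and O7-C2 has covered 19% of the way to its product bond order. At the transition state of the trifluoromethyl member, O7-C2 and C5-C1 are about equally far along. Then I check the cyclopropyl member. C5-C1 has covered 22% of the way to its product bond order at the transition state of the cyclopropyl member, and O7-C2 has covered 19% of the way to its product bond order. At the transition state of the cyclopropyl member, C5-C1 and O7-C2 are about equally far along. The remaining pair comes next: C5-C1 and O7-C2 are about equally far along at the transition state of the methyl member, and C5-C1 and O7-C2 are about equally far along at the transition state of the methoxymethyl member.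

I move on to the distances, one quantity at a time. Does the C5-C1 distance at the transition state go along with the barrier? In rising order of the length of C5-C1 at the transition state: the cyclopropyl member, 2.22 Å, and the methyl member, 2.24 Å, about the same; the trifluoromethyl member, 2.28 Å, and the methoxymethyl member, 2.29 Å, about the same. Among the four members, in every pair that differs in both, the lower barrier in electronic energy above the separated molecules at ωB97M-V/def2-TZVP//B3LYP-D3(BJ)/def2-SVP in the gas phase goes with the longer C5-C1 distance at the transition state; in two further pairs the barrier differs though that distance does not.

Now the other new bond, O7-C2. In rising order of the length of O7-C2 at the transition state: the trifluoromethyl member, 2.21 Å, and the methoxymethyl member, 2.23 Å, about the same; the cyclopropyl member, 2.27 Å, and the methyl member, 2.27 Å, about the same. Among the four members, in every pair that differs in both, the lower barrier in electronic energy above the separated molecules at ωB97M-V/def2-TZVP//B3LYP-D3(BJ)/def2-SVP in the gas phase goes with the shorter O7-C2 distance at the transition state; in two further pairs the barrier differs though that distance does not.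

Now the reaction energies. In rising order of the reaction energy in electronic energy between the separate, relaxed molecules of the two sides at ωB97M-V/def2-TZVP//B3LYP-D3(BJ)/def2-SVP in the gas phase: the trifluoromethyl member, -88.2 kcal/mol; the methoxymethyl member, -84.8 kcal/mol; the cyclopropyl member, -82.9 kcal/mol, and the methyl member, -82.1 kcal/mol, about the same. Among the four members, in every pair that differs in both, the lower barrier in electronic energy above the separated molecules at ωB97M-V/def2-TZVP//B3LYP-D3(BJ)/def2-SVP in the gas phase goes with the lower reaction energy between the separate, relaxed molecules of the two sides; in one further pair the barrier differs though the reaction energy does not.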